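`C[Si](C)(C)[C@@:3]1(C)[CH2:8][CH:6]=[N:5]1>>C[Si](C)(C)/[C:3](C)=[N:5]/[CH:6]=[CH2:8]`

`C[C@@:3]1(c2ccncc2)[CH2:8][CH:6]=[N:5]1>>C/[C:3](c1ccncc1)=[N:5]\[CH:6]=[CH2:8]`

One class holds both reactions shown: taken from left to right as drawn, either one is a four-electron ring opening of a 1-azetine.

The single change between the two reactions is the group on C3: a trimethylsilyl group in the trimethylsilyl member, a 4-pyridyl group in the 4-pyridyl member. The trimethylsilyl group is attached to C3 through its silicon atom, the 4-pyridyl group through the ring carbon opposite the pyridine nitrogen. On the left-hand side of each reaction stands a four-membered ring of C3, C8, C6 and N5, with a double bond between C6 and N5, a methylene carbon at C8, and a methyl group beside the changed group on C3. On the right-hand side stands an open chain with the sequence C8, C6, N5, C3, in which C8 is a terminal methylene carbon. The bond changes are the same for both members. C8-C3 breaks, and the ring is gone. C8-C6 rises to a double bond. N5-C3 rises to a double bond. C6-N5 drops to a single bond. The changed group stands directly on C3, an atom whose bonds change, on both sides: on the left-hand side C3 is the ring carbon bonded to C8 and N5, on the right-hand side the carbon double-bonded to N5.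

Reaction energies are ranked with their signs, the more negative being the lower, and not ranked at 1.0 kcal/mol or less apart; a reaction energy is, for both members, the difference between the reactant and the product, each at its lowest located minimum, left-hand side subtracted from right-hand side; structures are not part of the comparison: reactants and products are the gas-phase ones in both media; the four reaction energies are electronic energies, computed at B3LYP-D3(BJ)/def2-SVP.

In the gas phase the trimethylsilyl member shows a reaction energy of -7.1 kcal/mol, the 4-pyridyl member one of -11.7 kcal/mol: the 4-pyridyl member is lower in reaction energy by 4.6 kcal/mol.

In a conductor-like polarizable continuum model of acetonitrile the reaction energy of the trimethylsilyl member is -6.8 kcal/mol and that of the 4-pyridyl member -11.0 kcal/mol; the difference comes to 4.2 kcal/mol, and the lower value belongs to the 4-pyridyl member.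

Subtracting the trimethylsilyl member's reaction energy from the 4-pyridyl member's gives the energy of a formal exchange: the 4-pyridyl member's reaction forwards, the trimethylsilyl member's backwards.

The step from the gas phase to the conductor-like model of acetonitrile changes the reaction energy of the trimethylsilyl member by +0.3 kcal/mol and that of the 4-pyridyl member by +0.7 kcal/mol; that takes the difference from -4.6 kcal/mol to -4.2 kcal/mol: a change of 0.4 kcal/mol.

From 264 reactions of this class 313 pairs were formed and counted: by size, reaction energies shift by 0.9 kcal/mol in the median and differences change by 0.4 kcal/mol; eight in ten differences change by no more than 0.8 kcal/mol; 232 pairs can be ranked in the gas phase, and in the conductor-like model of acetonitrile the ranking is unchanged in 218, reversed in none and lost, as too close, in 14; this pair is part of that count.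

For one more pair from the class, take the difference in the conductor-like model of acetonitrile to be its value in the gas phase: within 0.8 kcal/mol of that value eight times out of ten; the ranking is kept in 218 of 232 ranked pairs; single reaction energies are shifted at least twice as much, 0.9 kcal/mol against 0.4 kcal/mol in the median; the counts compare one setting with the other and give no verdict on the continuum model.

Carried over unchanged, this pair's difference would be off by 0.4 kcal/mol, within the 0.8 kcal/mol allowed; the 4-pyridyl member stays the lower member, in the gas phase and in the conductor-like model of acetonitrile.

How often such an estimate holds was counted on some computed cases of the class; for further cases it may hold less often.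

On the same geometries the more reliable ωB97M-V/def2-TZVP gives gas-phase reaction energies of -2.3 kcal/mol for the trimethylsilyl member and -4.7 kcal/mol for the 4-pyridyl member.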